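Two bonds have to be made in `COC(=O)C[N:8]=[N+:9]=[N-:3].CCN(C)[C:1]#[N:6]>>CCN(C)[c:1]1[n:8](CC(=O)OC)[n:9][n:3][n:6]1`: N8-C1 and N3-N6. Neither is present in the starting molecules. In `COC(=O)C[N:8]=[N+:9]=[N-:3]`, N8 is the nitrogen that carries the methylene group of the ester side chain, N3 is the terminal nitrogen at the other end of the chain of three nitrogens, and N9 stands between them. In `CCN(C)[C:1]#[N:6]`, C1 carries the amino nitrogen with its ethyl and methyl groups, and N6 is the other end of the cyano group. The drawing marks no bond as broken outright: N8-N9, N9-N3 and C1-N6 remain as links of the ring in `CCN(C)[c:1]1[n:6][n:3][n:9][n:8]1CC(=O)OC`. That ring, as drawn, has five atoms: C1, N8, N9, N3 and N6. The ester side chain stays on N8 and the amino group stays on C1.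

The step drawn here, read from left to right, is a 1,3-dipolar cycloaddition of an organic azide to a cyano group.

At the saddle point the reacting atoms form a ring of five atoms. That saddle point and the minima on both sides were optimised at B3LYP-D3(BJ)/def2-SVP, and B3LYP/6-31G(d) and PBE0-D3(BJ)/def2-TZVP enter as single points on those geometries. The open questions concern this one saddle point at three levels. How far from the value at the geometry's own level does each single point place the barrier? How high is the barrier at each level? And what reaction energy does each level give?

The level is B3LYP-D3(BJ)/def2-SVP in the gas phase, the energies are given in electronic energy and a barrier is counted from the separated molecules, unless something else is named. The shifts come first, starting from the level whose name opens like that of the geometry's own. Set against B3LYP-D3(BJ)/def2-SVP, B3LYP/6-31G(d)//B3LYP-D3(BJ)/def2-SVP raises the barrier, counted from the separated molecules, by 8.6 kcal/mol; both barriers are in electronic energy in the gas phase. The remaining single-point level carries a shift of its own. Set against B3LYP-D3(BJ)/def2-SVP, PBE0-D3(BJ)/def2-TZVP//B3LYP-D3(BJ)/def2-SVP raises the barrier, counted from the separated molecules, by 4.8 kcal/mol; both barriers are in electronic energy in the gas phase. Now the barriers themselves, in the same order, with the geometry's own level at the head. With the saddle point and the minima on both sides kept as optimised at B3LYP-D3(BJ)/def2-SVP, the barrier in electronic energy above the separated molecules in the gas phase comes to 19.2 kcal/mol at B3LYP-D3(BJ)/def2-SVP, 27.8 kcal/mol at B3LYP/6-31G(d) and 24.0 kcal/mol at PBE0-D3(BJ)/def2-TZVP.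

Now the reaction energies, in that order of levels again. The level of the geometry comes out with a reaction energy that comes to -35.1 kcal/mol in electronic energy between the separate, relaxed molecules of the two sides at B3LYP-D3(BJ)/def2-SVP in the gas phase. The next single point brings a reaction energy that comes to -27.3 kcal/mol in electronic energy between the separate, relaxed molecules of the two sides at B3LYP/6-31G(d)//B3LYP-D3(BJ)/def2-SVP in the gas phase. The remaining level closes the series with a reaction energy that comes to -38.2 kcal/mol in electronic energy between the separate, relaxed molecules of the two sides at PBE0-D3(BJ)/def2-TZVP//B3LYP-D3(BJ)/def2-SVP in the gas phase.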